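In `COC(=O)C[C@H:1](C)[C:5](=O)[CH:7]=[N+:4]=[N-:8]`, a methyl ester with a ketone and a diazo group in its chain, the saturated carbon C1 bears one hydrogen, a methyl group and a methylene group that leads to the ester carbonyl, and it is a stereocentre. C1 is bonded to the ketone carbon C5, which carries the carbonyl oxygen. The other neighbour of C5 is C7, a carbon with one hydrogen and the diazo group, in which C7 is double-bonded to N4, the formally positive nitrogen, and N4 is double-bonded to the terminal, formally negative N8. At C7 the C7-N4 bond breaks, and N4 and N8 depart as dinitrogen, `[N:4]#[N:8]`, with N4-N8 now a triple bond. The carbon C1 moves across from its carbonyl neighbour: C1-C5 breaks and C1-C7 forms in the same step. The new molecule is the ketene `COC(=O)C[C@H:1](C)[CH:7]=[C:5]=O`, in which C5-C7 rises to a double bond; C7 now bears C1 and its hydrogen, and C5 bears C7 and the oxygen alone.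

For this reaction's class there is a card (a summary in numbers, counted over reactions of one class), made from 47 reactions that we computed ourselves; as drawn, each is a Wolff rearrangement; these reactions all start from a diazoketone whose carbonyl carbon is bound to a CH2 group or a saturated CH group. All energies here are electronic, at ωB97M-V/def2-TZVP//B3LYP-D3(BJ)/def2-SVP in the gas phase, and a barrier is measured from the minimum at the reactant end of the path. The barriers on the card centre on a median of 33.9 kcal/mol and, for eight of ten, stay between 32.7 kcal/mol and 37.0 kcal/mol. With each member left out in turn, the median of the others misses its barrier by 1.4 kcal/mol on the mean and comes within two kcal/mol for 81% of them. For this reaction, left out of the count, the card says 33.9 kcal/mol. The calculation on this reaction itself puts the barrier at 35.5 kcal/mol. Of the card's barriers eight in ten fill a range, and this one lies inside it. Estimate and calculation lie 1.6 kcal/mol apart, the estimate too low; on the mean the card errs by 1.4 kcal/mol, so this miss is about as large. At the saddle point, C1-C7 spans 2.21 Å to 2.28 Å over the card's middle eight tenths, is estimated at 2.24 Å and calculated at 2.23 Å; C1-C5 spans 1.59 Å to 1.66 Å over the card's middle eight tenths, is estimated at 1.61 Å and calculated at 1.62 Å; C7-N4 spans 2.09 Å to 2.22 Å over the card's middle eight tenths, is estimated at 2.16 Å and calculated at 2.10 Å.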